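In `COC(=O)[C:4]#[N+:1][S-:6]`, C4 carries a methyl ester group and stands in a triple bond to N1, and N1 is bonded to S6 at the end of the chain. As drawn, N1 bears a formal positive charge and S6 a formal negative one. In `COC[C:2]1=[CH:3]CCC1`, C2 and C3 are joined by a double bond. C2 carries a methoxymethyl group and has no hydrogen; C3 carries a single hydrogen. Each of the two also has a ring methylene as a neighbour. That ring has five carbon atoms.

Which end of one partner meets which end of the other? The product as drawn settles it: `COC[C@@:2]12CCC[C@@H:3]1[S:6][N:1]=[C:4]2C(=O)OC`. There C4 is bonded to C2 and S6 to C3, so C4-C2 and S6-C3 are the two new bonds. C2-C3 drops to a single bond. C4-N1, triple on the left of the arrow, is a double bond on the right.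

What kind of molecule comes out? The product contains two five-membered rings that share one bond. The new ring runs through S6, N1, C4, C2 and C3, and the shared bond is C2-C3. The methoxymethyl group stays on C2, which is now bonded to four carbon atoms, and the ester group stays on C4. C3 keeps its hydrogen.

What becomes of the formal charges? The product is drawn with none: N1 has a double bond to C4 and a single bond to S6, and both atoms are neutral as drawn. The calculation treats all of this as one step, with one saddle point between the complex of the partners and the product.

How high is that saddle point? Each number in a solvent rests on single points at the gas-phase geometries, in electronic energy at B3LYP-D3(BJ)/def2-SVP, and is set against the gas phase; the barrier is counted from the complex of the two partners; up to 0.5 kcal/mol counts as about the same. The calculation arrives at a barrier of 11.3 kcal/mol in the gas phase. Acetonitrile raises the barrier by 0.2 kcal/mol in the conductor-like model and raises it by 0.9 kcal/mol in SMD: the first counts as about the same as in the gas phase. Toluene raises the barrier by 0.1 kcal/mol in the conductor-like model and raises it by 1.0 kcal/mol in SMD: the first counts as about the same as in the gas phase. Between the two solvents in the conductor-like model the barrier differs by 0.1 kcal/mol, which counts as about the same.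

What of the charges on the atoms that react? By charge is meant the IAO charge. The labelled atoms are C4, N1 and S6, the carbon, nitrogen and sulfur of the chain in the ester-bearing partner, and C2 and C3, the two carbons of the double bond in the other partner; at them C4-C2 and S6-C3 form, C2-C3 drops to a single bond and C4-N1 drops to a double bond. Signs aside, the labelled atoms bear about as much charge at the transition state as at the reactant end of the path. Of every 100 steps computed alike whose labelled atoms bear about as much charge, signs aside, at the transition state, acetonitrile in the conductor-like model lowers the barrier in 46, leaves it about the same in 36 and raises it in 18: this step is one of the 36 with about the same barrier; in SMD acetonitrile raises this step's barrier.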